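Start with the groups on the reacting atoms in `CC[N+:9](=[CH2:7])[O-:2].CCOC[C:6]#[CH:4]>>CCOC[C:6]1=[CH:4][CH2:7][N:9](CC)[O:2]1`. N9 carries an ethyl group and stands between O2, which bears the formal negative charge, and C7, a bare methylene end joined to N9 by a double bond. On the other molecule, C4 is the terminal carbon of the triple bond and holds one hydrogen. C6 carries a methylene group, and that methylene leads on to the ether oxygen and its ethyl group. Partner A is `[CH2:7]=[N+:9]([O-:2])CC`, which bears O2, C7 and N9, and partner B is `[CH:4]#[C:6]COCC`, which bears C4 and C6.

As drawn, from left to right, this step is a 1,3-dipolar cycloaddition of a nitrone to an alkyne.

Which bonds have to change? C7-C4 forms and O2-C6 forms. C7-N9 drops to a single bond, and the triple bond C4-C6 becomes a double bond. The product, `CCOCC1=CCN(CC)O1`, holds a ring of five atoms. For what comes next, the charges are IAO charges and the bond orders are of Wiberg's kind, in the IAO basis, at B3LYP-D3(BJ)/def2-SVP.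

What might one foresee from the drawing alone? The forecaster reasoned that C4 was the more nucleophilic end of the triple bond and that C7 was the more electrophilic end of the dipole. The forecaster concluded that C7-C4 would be further along than O2-C6 at the transition state, and that C7-C4 would be the shorter of the two. The forecaster judged that a linear alkyne with a stiff pi system should react less readily than an alkene, and that this stiffness should weigh on the barrier from the complex.

How long are the two new bonds at the saddle point? The optimised structure has C7-C4 at 2.13 Å and O2-C6 at 2.17 Å at the transition state. The forecast of 2.20 Å for C7-C4 came out 0.07 Å too long, which counts as a hit. For the distance at the oxygen end, the forecast of 2.36 Å for O2-C6 came out 0.19 Å too long.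

How far have these bonds come at that point? The calculation finds C7-C4 with a bond order of 0.38 and O2-C6 with a bond order of 0.28. C7-C4 stands at 37% of its change in bond order, and O2-C6 stands at 26% of its change in bond order. The blind forecast that C7-C4 would be further along than O2-C6 at the transition state has the numbers leaning in its favour: they put C7-C4 ahead, though not by enough on every measure for a firm call. The pair shows a synchronicity of 0.84 at the transition state.

Where does this point lie along the path? The saddle point is early, and the path has a single stage.

Does charge pass between the partners on the way there? Partner A has given up 0.03 e of charge at the transition state, and partner B has taken up 0.03 e of charge at the transition state. As for the frontier orbitals, the gap from the HOMO of partner A to the LUMO of partner B at B3LYP-D3(BJ)/def2-SVP, 6.7 eV, and the gap from the HOMO of partner B to the LUMO of partner A at B3LYP-D3(BJ)/def2-SVP, 6.6 eV, are about the same.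

How high is the climb? Here the level is ωB97M-V/def2-TZVP//B3LYP-D3(BJ)/def2-SVP in the gas phase, energies are told in electronic energy and a barrier is measured from the complex of the two partners, save where something else is named. The calculation arrives at a barrier that comes to 16.5 kcal/mol above the complex of the two partners, in electronic energy at ωB97M-V/def2-TZVP//B3LYP-D3(BJ)/def2-SVP in the gas phase. The blind forecast of 15.0 kcal/mol for the barrier in electronic energy above the complex of the two partners at ωB97M-V/def2-TZVP//B3LYP-D3(BJ)/def2-SVP in the gas phase came out 1.5 kcal/mol too low, which counts as a hit.

What does it cost to bend each partner into shape? The 11.7 kcal/mol of electronic energy to distort partner A, the 10.3 kcal/mol of electronic energy to distort partner B and the electronic interaction energy of -15.0 kcal/mol between them add up to the barrier of 7.0 kcal/mol in electronic energy above the separated molecules at B3LYP-D3(BJ)/def2-SVP in the gas phase.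

Where does the step end? The path closes with a -46.1 kcal/mol reaction energy between the minima at the two ends of the path, in electronic energy at ωB97M-V/def2-TZVP//B3LYP-D3(BJ)/def2-SVP in the gas phase.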